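`C(CCc1c2ccc[c:7](c2n(CC2CCCC2)n1)[Cl:3])N/C(=N/[H])CCl.c1[n-:1]ccc1`

The forecaster thought at once of what the ring bearing C7 lacks. Let us put the step on the board: `C(CCc1c2ccc[c:7](c2n(CC2CCCC2)n1)[Cl:3])N/C(=N/[H])CCl.c1[n-:1]ccc1>>c1c2c([c:7](-[n:1]3cccc3)cc1)n(CC1CCCC1)nc2CCCN/C(CCl)=N/[H].[Cl-:3]`. The change drawn is an attack by an anionic nucleophile on an aromatic carbon that carries a halogen.

On the left, a chlorine sits on C7 of the fused ring system, and the pyrrolide carries its negative charge on N1. On the right, N1 is bonded to C7 and chloride stands alone. Two bonds change: C7-N1 forms and C7-Cl3 breaks. The side chain with its amidine unit and the cyclopentylmethyl group stay as drawn on both sides.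

Now we stand where the forecaster stood, with structures and no numbers. The forecaster reasoned that C7 has no nitro or cyano group ortho or para to it. The forecaster expected only a modest inductive pull from the alkylated nitrogen of the fused pyrazole ring. The forecaster judged the pyrrolide a moderate nucleophile and chloride a reasonable leaving group. The forecaster reasoned that disturbing the intact ring at C7 would be costly. The anion should give up part of its weak contacts with the amidine hydrogens on reaching C7. The forecaster expected a barrier above those of activated arenes. An unactivated ring should demand considerable progress on both bonds. C7-Cl3 should be stretched well beyond its normal value. C7-N1 should be fairly advanced, though longer than a finished bond from an aryl carbon to nitrogen. C7 should look tetrahedrally distorted.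

We put the forecast to one side and pick up the other marker. Energies and geometries were taken from a neural network potential named OrbMol v2. Barriers count from the partners' complex, as gas-phase electronic energy.

For the step as a whole we write down a reaction energy of -51.3 kcal/mol from the first minimum to the last, with the products still together as one complex. And how high is the saddle point? We arrive at a barrier that comes to 12.7 kcal/mol. The blind forecast of 28.0 kcal/mol for the barrier proved 15.3 kcal/mol too high. The barrier starts from a single arrangement and conformer of the partners, and a lower one may exist.

Next we turn to the geometry. Bond orders (Wiberg) and charges were computed with GFN2-xTB. The board now gets C7-N1 with a bond order of 0.38 in the transition state and C7-Cl3 with a bond order of 0.87. Between the two partners, the pyrrolide has given up electron density at the transition state, and the substrate has taken up electron density at the transition state.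

Take the bond to nitrogen, the one that forms. We set two pictures of it side by side: C7-N1 at 1.43 Å at the path's end, and C7-N1 at 1.97 Å in the transition structure. The guess of 1.80 Å for C7-N1 proved 0.17 Å too short.

Now the bond to chlorine, the one that breaks. Here we draw C7-Cl3 at 1.73 Å at the path's reactant end, and C7-Cl3 at 1.79 Å in the transition state. The guess of 2.15 Å for C7-Cl3 came out 0.36 Å too long. The potential stands in for ωB97M-V with def2-TZVPD. To match DFT on steps of this kind, the energy of the saddle point was lowered by three tenths of a kcal/mol.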